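The reacting atoms of `COCc1cc[c:9]([N+:7]#[C-:2])cc1>>COCc1cc[c:9]([C:2]#[N:7])cc1` all belong to one substituent and the ring carbon that holds it. C9 is a member of a benzene ring, and on the reactant side it is bonded to N7, the inner atom of the isocyano group. N7 carries a formal positive charge and is triply bonded to the terminal atom C2, which carries a formal negative charge. The ring position opposite C9 holds the methoxymethyl group, which has no bond to any of the reacting atoms. On the product side C9 is bonded to C2, C2 is triply bonded to the now terminal N7, and neither atom carries a formal charge. N7 and C2 stay bonded to each other on both sides. Read from the drawings, the C9-C2 bond forms and the C9-N7 bond breaks. As drawn, from left to right, this step is a rearrangement of an isocyanide to a nitrile.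

The saddle point and the minima on both sides were optimised at B3LYP-D3(BJ)/def2-SVP; each other level named here is a single point on those structures. Two questions stand open. How high is the barrier for this exchange of neighbours at C9? And by how much does that number differ from level to level? What follows is electronic energy at B3LYP-D3(BJ)/def2-SVP in the gas phase wherever nothing else is named, with each barrier counted from the reactant at its lowest located minimum.

Two other levels enter, each with a functional and a basis set of its own. Set against B3LYP-D3(BJ)/def2-SVP, M06-2X/6-311+G(d,p)//B3LYP-D3(BJ)/def2-SVP lowers the barrier, counted from the reactant at its lowest located minimum, by 4.7 kcal/mol, both in electronic energy in the gas phase. The second single point carries a different name in both parts. Set against B3LYP-D3(BJ)/def2-SVP, ωB97M-V/def2-TZVP//B3LYP-D3(BJ)/def2-SVP lowers the barrier, counted from the reactant at its lowest located minimum, by 4.9 kcal/mol, both in electronic energy in the gas phase.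

Now the barriers themselves, in the same order of levels. For the exchange at C9, keeping the structures of the saddle point and of the minima on both sides as B3LYP-D3(BJ)/def2-SVP gave them, the barrier in electronic energy above the reactant at its lowest located minimum in the gas phase is 42.0 kcal/mol at B3LYP-D3(BJ)/def2-SVP, 37.4 kcal/mol at M06-2X/6-311+G(d,p) and 37.1 kcal/mol at ωB97M-V/def2-TZVP.

The two sides of the step remain to be compared, the isocyano compound with the cyano compound. What reaction energy does each level assign to them? The geometry's own level comes with a -19.4 kcal/mol reaction energy in electronic energy between the separate, relaxed molecules of the two sides at B3LYP-D3(BJ)/def2-SVP in the gas phase. Next in the order of levels stands a -19.9 kcal/mol reaction energy in electronic energy between the separate, relaxed molecules of the two sides at M06-2X/6-311+G(d,p)//B3LYP-D3(BJ)/def2-SVP in the gas phase. The remaining level gives a -19.9 kcal/mol reaction energy in electronic energy between the separate, relaxed molecules of the two sides at ωB97M-V/def2-TZVP//B3LYP-D3(BJ)/def2-SVP in the gas phase.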